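What does moving one chlorine around the phenyl ring of an azide do to its addition across a carbon-carbon double bond? I start from the drawn reaction of the 2-chlorophenyl member: `Clc1ccccc1[N:4]=[N+:6]=[N-:7].C[C:9](C=O)=[CH2:8]>>C[C@:9]1(C=O)[N:7]=[N:6][N:4](c2ccccc2Cl)[CH2:8]1`. The partner is `C=C(C)C=O`. The 4-chlorophenyl member takes `[N-]=[N+]=Nc1ccc(Cl)cc1` in place of `[N-]=[N+]=Nc1ccccc1Cl`, and that is the one change.

I read the bonds off the drawing. Two bonds form, N4-C8 and N7-C9. A ring of five atoms closes: N4, N6, N7, C9, C8. N4 is a reacting atom that takes on a new bond, and the phenyl ring sits directly on it. The chlorine itself is on no reacting atom. In the 2-chlorophenyl member it stands on the ring carbon next to the one bonded to N4. In the 4-chlorophenyl member it stands on the ring carbon opposite that one.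

So I have three questions. What happens to the barrier? What happens at N4-C8, the new bond on the nitrogen that carries the ring, and then at N7-C9? Where does the step end?

The barrier comes next. Unless something else is named, an energy here is an electronic energy at ωB97M-V/def2-TZVP on geometries from B3LYP-D3(BJ)/def2-SVP in the gas phase and a barrier is counted from the separated molecules. Going from the 4-chlorophenyl member to the 2-chlorophenyl member lowers the barrier in electronic energy above the separated molecules at ωB97M-V/def2-TZVP//B3LYP-D3(BJ)/def2-SVP in the gas phase by 2.3 kcal/mol, from 19.9 kcal/mol to 17.6 kcal/mol.

Now I look at each transition state. In each member the reacting atoms form a ring of five atoms, and the carbonyl group on C9 is s-cis, its oxygen on the same side of its bond to C9 as the double bond C8-C9. I turn to N4-C8, then to N7-C9, and I need a measure for both. By bond order is meant the Wiberg bond order in the IAO basis, at B3LYP-D3(BJ)/def2-SVP. The two members are about the same in the mean share of their change in bond order that the two forming bonds have made, the share of its change in bond order that N4-C8 has made, the share of its change in bond order that N7-C9 has made and the synchronicity, all at the transition state. Placed on the path, the transition state is early in both members.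

Now the end of the step. The rings drawn are `C[C@@]1(C=O)CN(c2ccccc2Cl)N=N1` and `C[C@@]1(C=O)CN(c2ccc(Cl)cc2)N=N1`. The reaction energy in electronic energy between the separate, relaxed molecules of the two sides at ωB97M-V/def2-TZVP//B3LYP-D3(BJ)/def2-SVP in the gas phase for the 4-chlorophenyl member, -27.4 kcal/mol, and that for the 2-chlorophenyl member, -28.4 kcal/mol, are about the same.

I take one last look at the two barriers. The barrier in electronic energy above the separated molecules at B3LYP-D3(BJ)/def2-SVP in the gas phase for the 4-chlorophenyl member, 13.6 kcal/mol, is higher than that for the 2-chlorophenyl member, 12.5 kcal/mol.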